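Question: how high is the barrier for closing `C[c:5]1[cH:9][c:3](O)[c:4](N)[nH:7]1` to the bicyclic `C[C@]12C=C(O)[C@@]1(N)N2`, and how does the number differ between the levels applied to the same set of geometries?

Answer. One bond has to be made, C4-C5, a new bond across the ring; the drawn structures show none that breaks. In the labelled reactant `C[c:5]1[cH:9][c:3](O)[c:4](N)[nH:7]1` the five ring atoms are C5, C9, C3, C4 and N7. C5 carries the methyl group, C3 the hydroxyl group and C4 the amino group, and both C4 and C5 are bonded to N7. With C4 joined to C5, the product `C[C@:5]12[CH:9]=[C:3](O)[C@@:4]1(N)[NH:7]2` holds a three-membered ring of C4, C5 and N7 and a four-membered ring of C4, C5, C9 and C3, the two sharing the new bond. The one double bond left in the drawing lies between C3 and C9. C4 and C5 each end with four single bonds and become stereocentres.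

Before any energy is quoted, the convention: unless something else is named, an energy here is an electronic energy at B3LYP-D3(BJ)/def2-SVP in the gas phase, and a barrier is counted from the minimum at the reactant end of the path. The saddle point and the minima on both sides of it were optimised at B3LYP-D3(BJ)/def2-SVP, and every other level is a single point on those structures.

How high is the saddle point, and what does each level make of it? For the climb, keeping the structures of the saddle point and of the minima on both sides as B3LYP-D3(BJ)/def2-SVP gave them, the barrier in electronic energy above the minimum at the reactant end of the path in the gas phase is 96.3 kcal/mol at B3LYP-D3(BJ)/def2-SVP, 97.0 kcal/mol at M06-2X/def2-TZVP and 95.9 kcal/mol at ωB97M-V/def2-TZVP. What separates the two ends of the path? At the geometry's own level the closure comes with a 73.5 kcal/mol reaction energy in electronic energy between the minima at the two ends of the path at B3LYP-D3(BJ)/def2-SVP in the gas phase.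

Now the other levels, one after another. For the ring closure the next level yields a 68.5 kcal/mol reaction energy in electronic energy between the minima at the two ends of the path at M06-2X/def2-TZVP//B3LYP-D3(BJ)/def2-SVP in the gas phase. As for the climb, in electronic energy in the gas phase, the change from B3LYP-D3(BJ)/def2-SVP to M06-2X/def2-TZVP//B3LYP-D3(BJ)/def2-SVP moves the barrier, counted from the minimum at the reactant end of the path, by 0.7 kcal/mol, which counts as about the same. The remaining level assigns the closure a 67.3 kcal/mol reaction energy in electronic energy between the minima at the two ends of the path at ωB97M-V/def2-TZVP//B3LYP-D3(BJ)/def2-SVP in the gas phase. Here, in electronic energy in the gas phase, the change from B3LYP-D3(BJ)/def2-SVP to ωB97M-V/def2-TZVP//B3LYP-D3(BJ)/def2-SVP moves the barrier, counted from the minimum at the reactant end of the path, by 0.4 kcal/mol, which counts as about the same.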